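`[RhH2+:1]<-1(<-[P:5](C)(C)C)(<-[CH2:2]=[CH:8]1C[C@@H]1[C@H]([C@@H](C=C(C(O)=O)C1)OC(C)C)NC(=[O:4])C)(<-[P:3](C)(C)C)<-[OH:6]C`

My organic partner is a cyclohexene ring with a carboxylic acid on its ring alkene, an acetamide and an isopropyl ether on adjacent ring carbons, and an allyl arm whose end alkene, C8-C2, sits side-on on Rh1. Here is the step, as I draw it.

`[RhH2+:1]<-1(<-[P:5](C)(C)C)(<-[CH2:2]=[CH:8]1C[C@@H]1[C@H]([C@@H](C=C(C(O)=O)C1)OC(C)C)NC(=[O:4])C)(<-[P:3](C)(C)C)<-[OH:6]C>>[RhH+:1](<-[P:3](C)(C)C)(<-[OH:6]C)([C@@H:8](C[C@@H]1[C@@H](NC(=[O:4])C)[C@H](OC(C)C)C=C(C(=O)O)C1)[CH3:2])<-[P:5](C)(C)C`

What happens here is an insertion of an alkene into one rhodium-hydrogen bond of a cationic dihydride. In the starting complex Rh1 carries two trimethylphosphine ligands and methanol. Another hydrogen, unlabelled, stays on the metal throughout. The system holds a single positive charge overall, and no counterion was included. The origin of the energies and structures is a neural network potential named OrbMol v2.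

Now I look for the atoms that move. C2-H1 forms, and Rh1-H1 and Rh1-C2 pass into an agostic contact. In the end structure, C8 sits on Rh1 and carries C2 as a methyl group, along with the methylene that leads to the ring.

The drawing leaves me some questions. Must the alkene turn before H1 can reach C2? At the start the alkene is already lined up with the bond from Rh1 to H1. Does H1 leave the metal entirely? The drawing omits it, but at the end H1 and C2 are still held by Rh1, an agostic contact.

I follow the shape next. How far has H1 gone by the saddle point? At the transition state Rh1-H1 stands at 1.62 Å; it is 1.57 Å before the step and 1.86 Å after the step. Rh1-C2 reads 2.22 Å at the saddle point, against 2.24 Å before the step and 2.31 Å after the step. C8-C2 is 1.42 Å at the transition state, against 1.38 Å before the step and 1.50 Å after the step. Before the step the angle Rh1-H1-C2 is 75°, at the transition state about 85°, after the step 97°. Rh1-C8 is 2.12 Å at the saddle point and 2.04 Å after the step. Do both phosphorus ligands move alike? Rh1-P5 passes from 2.38 Å before the step to 2.33 Å at the saddle point and to 2.23 Å after the step; Rh1-P3 is 2.32 Å at the transition state, against 2.28 Å before the step and 2.37 Å after the step. After the step C2-H1 comes to 1.18 Å. The saddle-point length of C2-H1 is left out, as the method fixes it less well. Does the methanol hydrogen H6 keep its contact with the amide oxygen O4? The contact H6···O4 runs from 1.9 Å through 1.9 Å in the transition state to 1.8 Å.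

Then I turn to the energies. OrbMol v2 aims to copy ωB97M-V/def2-TZVPD; a small network taught at this level on similar steps corrected its electronic energies. Zero-point energy is left out of the electronic energies, and a hydrogen moves in this step. Barriers start from the starting minimum, as gas-phase electronic energy. I read a climb of 2.6 kcal/mol to the saddle point. The path was traced from a single initial conformer. Does the step run downhill? The second minimum sits 4.2 kcal/mol below the first. That leaves 6.8 kcal/mol for the reverse step. How far can I trust these figures? One barrier of the step, forward or back, is near the error of the method. How much of the system did I cover? One arrangement of the ligands was computed. Only this one step of the cycle was computed.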